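`O=[C:7]=[CH:5]Cl.C[Si](C)(C)CC[CH:8]=[O:6]>>C[Si](C)(C)CC[C@H:8]1[C@H:5](Cl)[C:7](=O)[O:6]1`

`O=[C:7]=[CH:5]F.C[Si](C)(C)CC[CH:8]=[O:6]>>C[Si](C)(C)CC[C@H:8]1[C@H:5](F)[C:7](=O)[O:6]1`

Read from left to right, both reactions drawn here are of one class: each is a [2+2] cycloaddition of a ketene with a carbonyl compound to a beta-lactone.

Both reactions share one aldehyde, in which the carbonyl carbon C8, double-bonded to O6 and carrying one hydrogen, ends a chain of two methylene groups capped by a trimethylsilyl group. Both also share the ketene skeleton: the central carbon C7 is double-bonded to its own oxygen and to C5, and C5 carries one hydrogen. In the chloro member and the fluoro member alike, two bonds form: C5-C8 links the substituted ketene carbon to the aldehyde carbon, and C7-O6 links the central ketene carbon to the aldehyde oxygen. C5-C7 drops to a single bond, and C8-O6 drops to a single bond. The one group that differs is the halogen on C5: a chlorine atom in the chloro member, a fluorine atom in the fluoro member. It therefore sits directly on a reacting atom, an end of the new bond C5-C8. Each product is a beta-lactone with a four-membered ring of three carbons and one oxygen. In that ring, C7 carries the carbonyl oxygen, C5 the halogen and one hydrogen, and C8 one hydrogen and the silyl-capped chain.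

The zero of both barriers is the separated molecules; both levels use one set of geometries, optimised at B3LYP-D3(BJ)/def2-SVP; which barrier is the lower is said only for gaps over 1.0 kcal/mol; all barriers here are electronic energies in the gas phase.

The chloro member's barrier stands at 17.7 kcal/mol and the fluoro member's at 11.4 kcal/mol at M06-2X/def2-TZVP: the fluoro member has the lower barrier, by 6.3 kcal/mol.

The barriers at ωB97M-V/def2-TZVP are 16.5 kcal/mol for the chloro member and 10.2 kcal/mol for the fluoro member: the fluoro member has the lower barrier, by 6.3 kcal/mol.

The change from M06-2X/def2-TZVP to ωB97M-V/def2-TZVP moves the chloro member's barrier by -1.2 kcal/mol and the fluoro member's by -1.2 kcal/mol: taken as the fluoro member's barrier less the chloro member's, the gap is -6.3 kcal/mol before the change and after, the same to the tenth.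

Across 461 counted pairs of 357 reactions in this class, 1.0 kcal/mol is the median size of a barrier's move and 0.2 kcal/mol that of a gap's; eight of ten gaps move by 0.6 kcal/mol or less; where the gap is called at M06-2X/def2-TZVP, in 335 pairs, the order holds at ωB97M-V/def2-TZVP in 322, turns in none and is too close to call in 13; the count takes in this pair too.

With a further pair of the class in view, the gap at M06-2X/def2-TZVP carries over to ωB97M-V/def2-TZVP as it is, within 0.6 kcal/mol in eight cases of ten; a single barrier is another matter: its median move, 1.0 kcal/mol, is at least twice the gap's, 0.2 kcal/mol; what is counted is what the change of level does to a pair's gap, not the error of either level.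

This pair's own move of the gap, 0.0 kcal/mol, lies within the 0.6 kcal/mol that covers eight cases of ten; the fluoro member has the lower barrier at M06-2X/def2-TZVP and at ωB97M-V/def2-TZVP alike: the order holds.

How often such an estimate holds was counted on some computed cases of the class; for further cases it may hold less often.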